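For the reaction `O=c1ccn([C@@H]2O[C@H](CO)[C@@](O)(C[C:1]#[CH:8])[C@H]2O)c(=O)[nH]1.C1CCC([N:7]=[N+:6]=[N-:2])CC1>>O=c1ccn([C@@H]2O[C@H](CO)[C@@](O)(C[c:1]3[cH:8][n:2][n:6][n:7]3C3CCCCC3)[C@H]2O)c(=O)[nH]1`, how high is the barrier, and how long are the forming bonds at the saddle point?

The answer begins with the drawn structures. In the substrate, C8 is the terminal alkyne carbon and carries hydrogen, while C1 is joined to a methylene group on the sugar ring. In the cyclohexyl azide, N7 carries the cyclohexyl ring, N6 is the central nitrogen and N2 the terminal one. The product joins C8 to N2 and C1 to N7, so a ring closes.

The reaction is a cycloaddition of an azide to a terminal alkyne that gives the 1,5-triazole.

The forecaster was given the drawings, the bonds that change, the method and what was asked, but no number. The forecaster reasoned that the alkyne should offer no electronic help because its only substituent was a saturated methylene link. It reasoned that the azide was a plain alkyl azide. The forecaster expected the bending of both the azide and the alkyne to be the main cost of reaching the transition state, with little compensating orbital interaction. The forecaster thought that a contact between a sugar hydroxyl group and the azide in the reactants might be partly lost at the transition state, and that this would add slightly to the barrier. The forecaster inferred its barrier from these costs. The forecaster reasoned that C1-N7 should remain the longer bond because it joined two substituted centres. It expected C8-N2 to advance further because N2 was an exposed terminal nitrogen.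

Both energies and geometries were produced by a neural network potential named OrbMol v2. The potential was built to copy ωB97M-V/def2-TZVPD. A small network taught on like steps at the potential's target DFT level corrected geometries and energies alike. Gas-phase electronic energy is meant, measured from the two partners' complex.

The computation shows an activation barrier of 24.0 kcal/mol. The blind forecast of 24.0 kcal/mol for the barrier turned out right to the printed digit. The reaction as a whole has a reaction energy of -67.1 kcal/mol from the first minimum to the last. The new bonds come out as C8-N2 at 1.36 Å at the path's product end and C1-N7 at 1.35 Å at the product end. The start is one located arrangement of the partners, in one conformer, which need not be the lowest.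

GFN2-xTB supplied the Wiberg bond orders and the charges. The forming bonds carry a bond order of 0.30 for C8-N2 in the transition structure and a bond order of 0.23 for C1-N7. The bonds of the alkyne and the azide carry a bond order of 2.58 for C8-C1, a bond order of 1.45 for N7-N6 and a bond order of 2.07 for N6-N2. Between the reacting molecules, the substrate has given up electron density at the saddle point, and the cyclohexyl azide has taken up electron density at the transition state.

The remaining question is that of the lengths. The saddle point has C8-N2 measuring 2.09 Å. The guess of 2.07 Å for C8-N2 was 0.02 Å too short. The bond to the cyclohexyl-bearing nitrogen comes to C1-N7 at 2.21 Å at the saddle point. The forecast of 2.27 Å for C1-N7 proved 0.06 Å too long. The drawing leaves out a hydrogen bond from a hydroxyl hydrogen of the substrate to N7, present at the start and at the saddle point.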